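In `N#C[C:8]1=[C:9](C#N)[C@H:4]2[CH2:3][CH2:6][C@@H:7]1[CH:11]=[C:1]2c1ccccc1>>N#C[c:8]1[c:9](C#N)[cH:4][c:1](-c2ccccc2)[cH:11][cH:7]1.[CH2:3]=[CH2:6]` the starting material carries a cyano group on C8 and another on C9, the two carbons of one double bond. A phenyl group sits on C1, one end of the second double bond, and the other end of that bond, C11, bears a hydrogen. Two carbons link these double bonds, and each of the two bears one hydrogen: C4 is joined to C9 and to C1, and C7 is joined to C8 and to C11. C1, C4, C9, C8, C7 and C11 make up a ring of six carbons with two double bonds in it. A bridge of two methylene groups spans this ring from C4 to C7, with C3 on C4 and C6 on C7. The reacting atoms are these four: C3 and C6 in the bridge, and C4 and C7 in the ring. When the molecule comes apart, C4-C3 breaks and C7-C6 breaks, and the bridge leaves as ethylene, with C6-C3 rising to a double bond. The ring of six carbons is now a benzene ring, and C4 and C7 are ring carbons that have lost their methylene neighbours and bear one hydrogen each.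

34 reactions that we have computed ourselves make up a card (a summary in numbers, counted over reactions of one class) of this reaction's class: each is, as drawn, a retro-Diels-Alder loss of an alkene from a bicyclooctadiene to an arene; these reactions all start from a bicyclooctadiene with cyano groups on both carbons of one double bond and a group on the other double bond. All energies here are electronic, at ωB97M-V/def2-TZVP//B3LYP-D3(BJ)/def2-SVP in the gas phase, and a barrier is measured from the minimum at the reactant end of the path. Half of the card's barriers lie under 36.8 kcal/mol, half over it; the middle eight tenths reach from 36.2 kcal/mol to 37.2 kcal/mol. With each member left out in turn, the median of the others misses its barrier by 0.4 kcal/mol on the mean and comes within two kcal/mol for 100% of them. The estimate for this reaction is 36.9 kcal/mol: the median of the members beside it. The barrier that the calculation finds for this reaction is 36.6 kcal/mol. Against the card's middle eight tenths this barrier lies inside the span. Estimate and calculation lie 0.3 kcal/mol apart, the estimate too high; on the mean the card errs by 0.4 kcal/mol, so this miss is the smaller. For the two breaking bonds the card keeps two counts: one of the shorter and one of the longer in each reaction; at the saddle point, the shorter breaking bond (C4-C3 here): between 2.08 Å and 2.11 Å in eight of ten of the card's reactions, 2.10 Å by the card's estimate, 2.10 Å in the calculation; the longer breaking bond (C7-C6 here): between 2.12 Å and 2.16 Å in eight of ten of the card's reactions, 2.13 Å by the card's estimate, 2.13 Å in the calculation.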